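How much do two kinds of calculation differ on the barrier of this step, and what do I allow for on a next step of its kind?

Let us start from the groups at the reacting atoms, as the drawing has them: `CC(=O)[C:8](C)=[N+:3]=[N-:6].c1coc([C:7]#[N:2])n1>>CC(=O)[C@:8]1(C)[N:3]=[N:6][N:2]=[C:7]1c1ncco1`.

The step drawn here, read from left to right, is a 1,3-dipolar cycloaddition of a diazo compound to a nitrile.

The diazo compound is `CC(=O)[C:8](C)=[N+:3]=[N-:6]`. Its carbon, C8, carries a methyl group and an acetyl group, so the carbonyl carbon of the acetyl group stands right next to a reacting atom. C8 is double-bonded to N3, and N3 is double-bonded to the terminal N6; N3 bears the formal plus charge and N6 the formal minus charge.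

The nitrile is `[N:2]#[C:7]c1ncco1`. Its cyano group, C7 triply bonded to N2, stands on an oxazole ring, which has five atoms: one oxygen, one nitrogen and three carbons. C7 is attached to the ring carbon that lies between the ring oxygen and the ring nitrogen.

Two bonds form. C8-C7 joins the diazo carbon to the nitrile carbon, and N6-N2 joins the terminal nitrogen of the diazo group to the nitrile nitrogen. At the saddle point, C8, N3, N6, N2 and C7 are the ring of five reacting atoms. C8-N3 drops to a single bond. C7-N2, triple in the nitrile, becomes a double bond.

The product, `CC(=O)[C@:8]1(C)[N:3]=[N:6][N:2]=[C:7]1c1ncco1`, holds a new ring of five atoms, three nitrogens and two carbons, and it has no formal charges. C8 now bears four single bonds: to the methyl group, the acetyl group, N3 and C7. C7 bears the oxazole ring.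

Gas phase, electronic energies, barriers from the separated molecules; the geometries come from B3LYP-D3(BJ)/def2-SVP.

This step's barrier is 22.0 kcal/mol at M06-2X/def2-TZVP and 19.1 kcal/mol at ωB97M-V/def2-TZVP: it moves by -2.9 kcal/mol.

That move has a median of -1.8 kcal/mol in its class (47 steps computed alike) and runs from -2.9 kcal/mol to -1.0 kcal/mol in eight of ten: this step lies at the lower edge of that span.

For a next step of this class computed alike: add the class's median to the barrier at M06-2X/def2-TZVP and allow for 1.1 kcal/mol: in eight of ten or more of these steps the sum lay that near the barrier at ωB97M-V/def2-TZVP.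

This step's own sum, 20.2 kcal/mol, misses its barrier at ωB97M-V/def2-TZVP by 1.1 kcal/mol: within the allowance; taken as it is, the barrier at M06-2X/def2-TZVP misses that at ωB97M-V/def2-TZVP by 2.9 kcal/mol; this step is itself among the 47 steps counted.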